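Let us put the step on the board: `C[SiH2:3][CH2:6]/[CH:5]=[CH:2]/Oc1ccccc1>>C[SiH2:3][C@H:2](Oc1ccccc1)[CH:5]=[CH2:6]`. We need Si3-C2 to form and Si3-C6 to break. As drawn, from left to right, this step is a 1,3-silyl shift of an allylsilane.

Now the groups around those atoms. Si3 carries a methyl group and two hydrogens, C6 is a methylene end in the reactant, and C2 carries the phenoxy oxygen on both sides of the arrow. The double bond moves along the chain: C5-C2 drops to a single bond and C6-C5 rises to a double bond. The silicon atom therefore travels from one end of a three-carbon unit to the other, and it lands on the carbon that bears oxygen.

That leaves us with some open questions. How long are the two silicon-carbon bonds at the saddle point, how far has each come, and what does the passage cost?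

We start from the two end points, with an Si3-C6 distance of 1.91 Å at the reactant end of the path and an Si3-C2 distance of 1.92 Å at the product end of the path. The optimised saddle point has a single imaginary frequency of 434i cm-1 and 2.32 Å for Si3-C2 and 2.36 Å for Si3-C6 at the transition state.

To see how far each bond has come, we turn to electron counts: bond orders are Wiberg bond orders in the IAO basis and charges are IAO charges, at B3LYP-D3(BJ)/def2-SVP. The calculation has Si3-C2 with a bond order of 0.25 at the transition state and Si3-C6 with a bond order of 0.23. Si3-C2 has made 28% of its change in bond order, and Si3-C6 has made 76% of its change in bond order. At the transition state, Si3-C2 is less advanced than Si3-C6.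

Where does that place the saddle point between reactant and product? On average the two forming and breaking bonds stand at 52% of their change in bond order at the transition state, and the transition state is central. Along the path the bonds change in one stage.

What happens to the charge on the travelling atom and on its landing site? Si3 has a charge of 0.80 e on Si3 at the reactant end of the path and a charge of 0.91 e on Si3 at the transition state. C2 has a charge of 0.03 e on C2 at the reactant end of the path and a charge of -0.11 e on C2 at the transition state.

Now for the cost. Unless something else is named, an energy here is an electronic energy at ωB97M-V/def2-TZVP on geometries from B3LYP-D3(BJ)/def2-SVP in the gas phase, and a barrier is counted from the reactant at its lowest located minimum. The calculation puts the step at a barrier of 53.7 kcal/mol in electronic energy above the reactant at its lowest located minimum at ωB97M-V/def2-TZVP//B3LYP-D3(BJ)/def2-SVP in the gas phase. And where does the step end? Its end point comes with a reaction energy of 4.6 kcal/mol in electronic energy between the separate, relaxed molecules of the two sides at ωB97M-V/def2-TZVP//B3LYP-D3(BJ)/def2-SVP in the gas phase.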